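`C[Si](C)(C)C[C:2]1=[C:5](C)[CH2:1][C:3](=[O:8])[CH2:9]1>>C[Si](C)(C)C[C:2]([C:5](C)=[CH2:1])=[CH2:9].[C-:3]#[O+:8]`

`C[C:5]1=[C:2](c2ncco2)[CH2:9][C:3](=[O:8])[CH2:1]1>>C[C:5]([C:2](c1ncco1)=[CH2:9])=[CH2:1].[C-:3]#[O+:8]`

As drawn, from left to right, either reaction is a cheletropic loss of carbon monoxide from a cyclic ketone to a diene.

One swap separates the two structures: C2 carries a (trimethylsilyl)methyl group in the (trimethylsilyl)methyl member and an oxazole ring in the oxazol-2-yl member. Everything else is drawn alike, labels included. Each reactant is a five-membered cyclic ketone with one double bond in the ring. Going round the ring: C2, C5, C1, C3, C9, then back to C2. C3 is the carbonyl carbon, double-bonded to O8; C2-C5 is the ring double bond; C5 carries a methyl group; C1 and C9 are the methylene carbons on either side of C3.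

In both members, C9-C3 breaks and C1-C3 breaks. C9-C2 rises to a double bond, C5-C1 rises to a double bond, and C2-C5 drops to a single bond. C3-O8 rises to a triple bond. The changed group sits on C2, which keeps all its neighbours and is directly bonded to C9, the carbon that parts from C3. The atom bonded to C2 is a methylene carbon bearing silicon in the (trimethylsilyl)methyl member, and the oxazole carbon between nitrogen and oxygen in the oxazol-2-yl member. The products are carbon monoxide, made of C3 and O8, and an open-chain diene with the changed group on C2 and the methyl group on C5.

Both members' barriers are counted from the reactant at its lowest located minimum; gaps of 1.0 kcal/mol or less are left uncalled; the geometries come from B3LYP-D3(BJ)/def2-SVP for both levels; the numbers compared are electronic energies in the gas phase.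

At B3LYP-D3(BJ)/def2-SVP one finds a barrier of 55.4 kcal/mol for the (trimethylsilyl)methyl member and of 56.8 kcal/mol for the oxazol-2-yl member; the (trimethylsilyl)methyl member's is the lower by 1.4 kcal/mol.

At ωB97M-V/def2-TZVP the barrier is 58.6 kcal/mol for the (trimethylsilyl)methyl member and 58.6 kcal/mol for the oxazol-2-yl member, alike to the tenth and so too close to call.

With the change of level the (trimethylsilyl)methyl member's barrier moves by +3.2 kcal/mol and the oxazol-2-yl member's by +1.8 kcal/mol; with its sign, as the oxazol-2-yl member's barrier less the (trimethylsilyl)methyl member's, the gap reads +1.4 kcal/mol and then 0.0 kcal/mol: a move of 1.4 kcal/mol.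

Over 320 counted pairs, made of 264 reactions of this class, a barrier's move has a median size of 2.5 kcal/mol, a gap's move one of 0.4 kcal/mol, and eight of ten gaps move by no more than 0.8 kcal/mol; 131 of the pairs have a gap that is called at B3LYP-D3(BJ)/def2-SVP: at ωB97M-V/def2-TZVP the order is kept in 107 of these, turned round in none and too close to call in 24; this pair is among those counted.

As for a further pair of this class, the gap at B3LYP-D3(BJ)/def2-SVP carries over to ωB97M-V/def2-TZVP as it is, within 0.8 kcal/mol in eight cases of ten; a single barrier is another matter: its median move, 2.5 kcal/mol, is at least twice the gap's, 0.4 kcal/mol; how true either level is lies outside these numbers.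

Here the gap moves by 1.4 kcal/mol and so lies beyond the 0.8 kcal/mol that eight of ten keep; the pair's order, called at B3LYP-D3(BJ)/def2-SVP, comes too close to call at ωB97M-V/def2-TZVP.

How often such an estimate holds was counted on some computed cases of the class; for further cases it may hold less often.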